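What does the forecaster have on the board? Two structures, the bonds that change, the level, the medium and the question; of the calculation's numbers, nothing at all. We put up the same drawing: `C/[C:5](=[N:1]\c1ccccc1Cl)[O:2][c:3]1ccccc1>>C[C:5]([N:1](c1ccccc1Cl)[c:3]1ccccc1)=[O:2]`.

Let us read it slowly. On the left, C5 carries a methyl group, a double bond to N1 and a single bond to O2. O2 is joined through C3 to a plain phenyl ring, and N1 bears a phenyl ring with an ortho chlorine. On the right, both rings stand on N1, and O2 is a carbonyl oxygen on C5. So C3-N1 forms, C3-O2 breaks, O2-C5 rises to a double bond and C5-N1 drops to a single bond.

The step drawn here, read from left to right, is a Chapman rearrangement.

Now the forecaster's line of thought, as we retell it. The forecaster pictured one intramolecular shift of the phenyl group from O2 to N1. It reasoned that a ring carbon like C3 could not travel as a simple cation or radical. It expected N1 to attack C3 with C3-O2 stretching at the same moment, and with C5, N1, C3 and O2 held in one tight ring. The forecaster thought that this tight ring would make the barrier high. It also thought that a nitrogen lone pair poorly aligned with C3 would add to the barrier. The migrating ring has nothing on it that the forecaster judged able to ease the negative charge expected at C3, and it concluded that the barrier would lie toward the top of the range for this kind of shift. The forecaster reasoned that a downhill step should argue for an early saddle point, but that the tight ring would force both partial bonds to close lengths. It guessed a length for each of the two bonds, with C3-O2 somewhat the shorter, and it judged that arrangement central. The forecaster guessed a figure for the barrier as well.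

Now to the saddle point itself, which the calculation characterises by a single imaginary frequency of 611i cm-1. Take the bond to nitrogen. For scale, the path closes with C3-N1 at 1.43 Å at the product end of the path. The optimised structure has C3-N1 at 1.88 Å at the transition state, and the forecast of 2.02 Å for C3-N1 was 0.14 Å too long, which counts as a hit.

The bond to oxygen starts out as C3-O2 at 1.39 Å at the reactant end of the path. Stretched, it stands at C3-O2 at 1.79 Å at the transition state. The forecast of 1.92 Å for C3-O2 was 0.13 Å too long, which counts as a hit.

The motion over the saddle point divides between these two bonds: C3-N1 makes up 38% of the stretching of the two forming and breaking bonds in the imaginary mode, and C3-O2 makes up 62% of the stretching of the two forming and breaking bonds in the imaginary mode.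

How far has each bond come? For that we turn to electronic structure, and the charges are IAO charges and the bond orders are of Wiberg's kind, in the IAO basis, at B3LYP-D3(BJ)/def2-SVP. The two bonds at C3 have a bond order of 0.47 for C3-N1 at the transition state and a bond order of 0.51 for C3-O2. On the C5 side we find a bond order of 1.34 for O2-C5 and a bond order of 1.48 for C5-N1. C3-N1 has covered 46% of the way to its product bond order, and C3-O2 has covered 48% of the way to its product bond order. The two forming and breaking bonds have made 47% of their change in bond order on average, and the calculation assigns a synchronicity of 0.98 at the transition state.

The blind forecast that the transition state would be central holds: this is a central transition state. At the transition state, C3-O2 and C3-N1 are about equally far along, and the path has a single stage.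

What happens on the two heteroatoms meanwhile? On the oxygen we have O2 with a charge of -0.31 e at the reactant end of the path, and next O2 with a charge of -0.39 e at the transition state. On the nitrogen we have N1 with a charge of -0.32 e at the reactant end of the path, and next N1 with a charge of -0.25 e at the transition state.

That leaves the energies. Energies are given in electronic energy at ωB97M-V/def2-TZVP//B3LYP-D3(BJ)/def2-SVP in the gas phase, unless something else is named, and a barrier is counted from the reactant at its lowest located minimum. For the whole step the calculation gives a -13.6 kcal/mol reaction energy in electronic energy between the separate, relaxed molecules of the two sides at ωB97M-V/def2-TZVP//B3LYP-D3(BJ)/def2-SVP in the gas phase.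

What does a surrounding medium do to the climb? Going from the gas phase to the SMD (solvation model based on density) continuum model of acetonitrile at B3LYP-D3(BJ)/def2-SVP, in electronic energy, lowers the barrier, counted from the reactant at its lowest located minimum, by 1.6 kcal/mol. Going from the gas phase to the SMD (solvation model based on density) continuum model of toluene at B3LYP-D3(BJ)/def2-SVP, in electronic energy, lowers the barrier, counted from the reactant at its lowest located minimum, by 1.2 kcal/mol.

Back to the isolated molecule, and to the climb across the functionals. The barrier in electronic energy above the reactant at its lowest located minimum in the gas phase, always with the saddle point and the minima on both sides as optimised at B3LYP-D3(BJ)/def2-SVP, comes to 42.8 kcal/mol at B3LYP-D3(BJ)/def2-SVP, 43.4 kcal/mol at B3LYP/6-31G(d), 42.0 kcal/mol at PBE0-D3(BJ)/def2-TZVP, 44.6 kcal/mol at ωB97X-D/def2-TZVP and 44.3 kcal/mol at ωB97M-V/def2-TZVP. The blind forecast of 38.0 kcal/mol for the barrier in electronic energy above the reactant at its lowest located minimum at ωB97M-V/def2-TZVP//B3LYP-D3(BJ)/def2-SVP in the gas phase was 6.3 kcal/mol too low.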